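Which groups sit at the reacting atoms of `[BH3-:1][NH3+:4].C[N:6]=[CH2:2]>>[BH2:1][NH2:4].C[NH:6][CH3:2]`?

The step drawn here, read from left to right, is a transfer of two hydrogens from an amine borane to an imine.

On the left, `[BH3-:1][NH3+:4]` has boron B1 joined to nitrogen N4, with a formal negative charge on B1 and a formal positive charge on N4. B1 carries H1 and two further hydrogens; N4 carries H4 and two further hydrogens. The imine `C[N:6]=[CH2:2]` has a methyl group on N6 and a methylene end at C2, and a double bond joins N6 to C2.

What stands on the right? The first product, `[BH2:1][NH2:4]`, holds B1 and N4 with two hydrogens on each and no formal charge. The second, `C[NH:6][CH3:2]`, is an amine: N6 now bears the former H4 and two methyl groups, and C2 is the carbon of one of them.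

Which bonds differ between the two sides? H4-N6 and H1-C2 are new on the product side. H4-N4 and B1-H1 are gone. C2-N6 drops to a single bond.

The class is one in which two molecules become two others; geometries, harmonic frequencies and energies are all computed at B3LYP-D3(BJ)/def2-SVP in the gas phase; both reaction energies are taken between the separate, relaxed molecules of the two sides, the reactant side's energy being taken off the product side's; 298.15 K, every species an ideal gas at 1 atm.

This step's reaction energy is -30.8 kcal/mol in electronic energy and -29.2 kcal/mol in free energy: a correction of +1.6 kcal/mol.

By itself the entropy term is +0.1 kcal/mol: no molecule is gained or lost, so little free motion is traded for vibration or back; beside the entropy term stands +1.5 kcal/mol of zero-point energy and thermal enthalpy.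

Whatever the class, over 2,071 computed steps in which two molecules become two others, the largest with 23 non-hydrogen atoms, the median correction is +1.9 kcal/mol, four in five from +0.1 kcal/mol to +3.7 kcal/mol; without a class to go by, the estimate is the electronic reaction energy plus 1.9 kcal/mol, give or take 1.8 kcal/mol. A step run backwards has the opposite correction, though, so that estimate holds only for steps like those counted.

Narrowed to this class (127 counted steps) the median correction is +1.8 kcal/mol and four in five fall between +1.1 kcal/mol and +2.8 kcal/mol; this step lies inside that range.

Knowing the class sharpens the estimate: add 1.8 kcal/mol to the electronic reaction energy of a further step to reach the one in free energy, margin 1.0 kcal/mol (how far that range reaches from its median); a margin here is on the correction alone, not on the reaction energy's own accuracy.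

On this step the coarser rule gives -28.9 kcal/mol against -29.2 kcal/mol computed: 0.3 kcal/mol apart, inside the coarser rule's margin of 1.8 kcal/mol.

The class's rule on this step: -30.8 kcal/mol plus 1.8 kcal/mol gives -29.0 kcal/mol, 0.2 kcal/mol from the computed -29.2 kcal/mol, inside the class's margin of 1.0 kcal/mol; of the two the class's rule lands nearer.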